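`C/[C:3](O)=[C:8](\N)[CH:1]=[O:7]`

Student: A paper quotes one barrier for a ring closure like this; how far does that number differ when other levels are applied to the same saddle point?

Tutor: Begin with the ring of atoms in which the bonds change. At the saddle point the reacting atoms C3, C8, C1 and O7 form a ring of four atoms. Now read the starting structure, `C/[C:3](O)=[C:8](\N)[CH:1]=[O:7]`. C3 carries a methyl group and a hydroxyl group and is doubly bonded to C8. C8 carries the amino group and the aldehyde carbon C1, and C1 is doubly bonded to O7. In the product, `C[C:3]1(O)[O:7][CH:1]=[C:8]1N`, O7 is attached to C3, so a ring closes. The whole step is `C/[C:3](O)=[C:8](\N)[CH:1]=[O:7]>>C[C:3]1(O)[O:7][CH:1]=[C:8]1N`.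

Go through the bonds one at a time. C3-O7 forms. C3-C8 drops to a single bond. C8-C1 rises to a double bond. C1-O7 drops to a single bond. One new bond, and three bonds that trade their order around the same four atoms.

The saddle point and the minima on both sides of it were optimised at B3LYP-D3(BJ)/def2-SVP in the gas phase. The other two levels are single points on those geometries. That leaves open questions. How high is the barrier at the level of the geometries? What does each of the other levels give for it? What does each give for the reaction energy? Which way, and by how much, does each stand against the geometry's own level?

Before any number, the convention: energies are given in electronic energy at B3LYP-D3(BJ)/def2-SVP in the gas phase, unless something else is named, and a barrier is counted from the minimum at the reactant end of the path.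

Take the barriers first, one level after another: the barrier in electronic energy above the minimum at the reactant end of the path in the gas phase, always with the saddle point and the minima on both sides as optimised at B3LYP-D3(BJ)/def2-SVP, comes to 55.3 kcal/mol at B3LYP-D3(BJ)/def2-SVP, 54.7 kcal/mol at M06-2X/def2-TZVP and 52.3 kcal/mol at ωB97M-V/def2-TZVP.

Next, the energy difference between the two ends of the path. For the geometry's own level the result is a 37.6 kcal/mol reaction energy in electronic energy between the minima at the two ends of the path at B3LYP-D3(BJ)/def2-SVP in the gas phase. The second level yields a 30.2 kcal/mol reaction energy in electronic energy between the minima at the two ends of the path at M06-2X/def2-TZVP//B3LYP-D3(BJ)/def2-SVP in the gas phase. From the third comes a 30.7 kcal/mol reaction energy in electronic energy between the minima at the two ends of the path at ωB97M-V/def2-TZVP//B3LYP-D3(BJ)/def2-SVP in the gas phase.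

Only now the shifts of the barrier, in the same order of levels. Set against B3LYP-D3(BJ)/def2-SVP, M06-2X/def2-TZVP//B3LYP-D3(BJ)/def2-SVP moves the barrier, counted from the minimum at the reactant end of the path, by 0.6 kcal/mol, which counts as about the same, both in electronic energy in the gas phase. Set against B3LYP-D3(BJ)/def2-SVP, ωB97M-V/def2-TZVP//B3LYP-D3(BJ)/def2-SVP lowers the barrier, counted from the minimum at the reactant end of the path, by 3.1 kcal/mol, both in electronic energy in the gas phase.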